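`C[C@@H:7]1[O:4][C:8](=O)[CH2:1][CH:2]=[C:3]1C1CC1`

What has to happen to C1-C8 and C7-O4 in `C[C@@H:7]1[O:4][C:8](=O)[CH2:1][CH:2]=[C:3]1C1CC1>>C/[CH:7]=[C:3](/C1CC1)[CH:2]=[CH2:1].O=[C:8]=[O:4]`, and how high is the barrier of that step?

The step drawn here, read from left to right, is a retro-hetero-Diels-Alder loss of carbon dioxide from a 3,6-dihydro-2-pyranone to a diene.

C1-C8 and C7-O4 are the two bonds that break, and no bond forms between atoms that are unbonded in the reactant. The reactant is a six-membered cyclic ester whose ring runs O4, C8, C1, C2, C3, C7 and back to O4. C8 carries the carbonyl oxygen and is bonded to the ring oxygen O4 and to the methylene carbon C1. C2 bears one hydrogen and is joined to C3 by the ring double bond. C3 bears a cyclopropyl group. C7 bears a methyl group and one hydrogen, and it is the stereocentre of the reactant. C8, O4 and the carbonyl oxygen make up the carbon dioxide, in which O4-C8 rises to a double bond. The four carbons C1, C2, C3 and C7 make up the chain of the diene: C1-C2 rises to a double bond, C3-C7 rises to a double bond, and C2-C3 drops to a single bond. The diene is drawn with the methyl group on C7 trans to the cyclopropyl group on C3.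

One level serves throughout, B3LYP-D3(BJ)/def2-SVP, and the energies are electronic; the geometries are those optimised in the gas phase, and a solvent model enters by single-point energies on them; a barrier is counted from the reactant at its lowest located minimum. This step has a barrier of 42.4 kcal/mol in a conductor-like polarizable continuum model of acetonitrile and one of 42.8 kcal/mol in the SMD (solvation model based on density) continuum model of acetonitrile: the change of model shifts the barrier by +0.4 kcal/mol. Across the 493 steps counted in this class, a median shift of +0.7 kcal/mol is found, and a span of +0.3 kcal/mol to +1.1 kcal/mol for eight of ten; this step, itself counted, lies within that span. As for a further step of this class, the barrier in the conductor-like model of acetonitrile plus 0.7 kcal/mol serves as the estimate of the one in the SMD model of acetonitrile, the margin being 0.4 kcal/mol (so far does the span reach from its median); the margin speaks of the shift alone and leaves open whether either model is right; more than half of the median shift is margin here (0.4 kcal/mol of 0.7 kcal/mol): the direction carries to a further step, the size much less so. This step's barrier by the rule is 42.4 kcal/mol plus 0.7 kcal/mol, which is 43.1 kcal/mol, and the calculation in the SMD model of acetonitrile has 42.8 kcal/mol, so that 0.3 kcal/mol lies between the two, inside the margin; without the 0.7 kcal/mol of the rule the gap is 0.4 kcal/mol.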